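`COC(=O)[C:1]1=[C:8](C(F)(F)F)[CH2:5][C:7](=O)[O:4][CH2:6]1`

The bonds to break are C5-C7 and C6-O4, in the step `COC(=O)[C:1]1=[C:8](C(F)(F)F)[CH2:5][C:7](=O)[O:4][CH2:6]1>>COC(=O)[C:1]([C:8](C(F)(F)F)=[CH2:5])=[CH2:6].O=[C:7]=[O:4]`. None is drawn as forming between atoms that start apart. On the drawn structures, C5-C8 rises to a double bond, C1-C6 rises to a double bond, O4-C7 rises to a double bond, and C8-C1 drops to a single bond. As drawn, from left to right, this step is a retro-hetero-Diels-Alder loss of carbon dioxide from a 3,6-dihydro-2-pyranone to a diene.

The reactant `COC(=O)[C:1]1=[C:8](C(F)(F)F)[CH2:5][C:7](=O)[O:4][CH2:6]1` is a six-membered ring. Read the ring from C1: next comes C8, then C5, C7, O4 and C6, which closes back onto C1. C1 carries the ester group and C8 the trifluoromethyl group. C7 carries a carbonyl oxygen, and O4 is the ring oxygen, joined to C7 and C6. C5 sits between C8 and C7, and C6 sits between O4 and C1, each as a methylene carbon. Both bonds that break are ring bonds, and both end on the neighbouring pair C7 and O4. That pair leaves as `O=C=O`. The ring carbons C5, C8, C1 and C6 remain in the diene `[CH2:6]=[C:1]([C:8](=[CH2:5])C(F)(F)F)C(=O)OC`, with C5 and C6 as its two methylene ends. The ester group and the trifluoromethyl group stay on C1 and C8.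

For the energies along the path, the level is B3LYP-D3(BJ)/def2-SVP in the gas phase and the energies are given in electronic energy, unless something else is named; a barrier is counted from the minimum at the reactant end of the path. For the two breaking bonds, the charges are IAO charges and the bond orders are of Wiberg's kind, in the IAO basis.

How long are C5-C7 and C6-O4 on the climb, and what does the energy stand at there? 26% into the stretch of the path in which the bonds change, the electronic energy at B3LYP-D3(BJ)/def2-SVP in the gas phase stands at 29.2 kcal/mol above the minimum at the reactant end of the path; C5-C7 is 1.62 Å long (bond order 0.84), C6-O4 is 1.85 Å long (0.70).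

Where does the transition state lie? The transition state lies at 53% of the stretch of the path in which the bonds change.

How high is that summit? The path has a barrier in electronic energy above the minimum at the reactant end of the path at B3LYP-D3(BJ)/def2-SVP in the gas phase that comes to 42.2 kcal/mol. Beside it stands a barrier in electronic energy above the minimum at the reactant end of the path at ωB97M-V/def2-TZVP//B3LYP-D3(BJ)/def2-SVP in the gas phase that comes to 47.5 kcal/mol.

How far have the two breaking bonds come at the summit? The two breaking bonds have made 56% of their change in bond order at the transition state, on average: by that measure (under 40% early, over 60% late) it is central; where it lies on the way, in per cent of the stretch, is another measure. Along the path the bonds change in one stage.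

On the other side of the summit, the atoms to look at are again C5 and C7, then C6 and O4. 74% into the stretch of the path in which the bonds change, the electronic energy at B3LYP-D3(BJ)/def2-SVP in the gas phase stands at 34.3 kcal/mol above the minimum at the reactant end of the path; C5-C7 is 2.12 Å long (bond order 0.22), C6-O4 is 2.21 Å long (0.11). At 74% of that stretch the path is not yet at its end: the energy there lies 36.9 kcal/mol above the minimum at the product end of the path. The step as drawn has a reaction energy of -2.6 kcal/mol in electronic energy between the minima at the two ends of the path at B3LYP-D3(BJ)/def2-SVP in the gas phase.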